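Notes to self on `C/[CH:10]=[CH:5]/[CH2:13][O:4][c:9]1[cH:3][cH:12][c:8](F)[cH:7][cH:1]1>>C[C@H:10]([CH:5]=[CH2:13])[C@H:3]1[C:9](=[O:4])[CH:1]=[CH:7][C:8](F)=[CH:12]1`. Start with what is drawn. The reactant `C/[CH:10]=[CH:5]/[CH2:13][O:4][c:9]1[cH:3][cH:12][c:8](F)[cH:7][cH:1]1` is an ether: O4 sits between the ring carbon C9 and the methylene carbon C13. C13 is bonded to C5, C5 is double-bonded to C10, and C10 carries a methyl group. On the ring, C3 and C1 are the two neighbours of C9, and the fluorine sits on C8, opposite C9. The product `[CH2:13]=[CH:5][C@@H:10](C)[C@@H:3]1[CH:12]=[C:8](F)[CH:7]=[CH:1][C:9]1=[O:4]` has C10 attached to C3. C3 still carries its hydrogen, so it is now a saturated ring carbon. C10 and C3 are both stereocentres in the product.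

Bookkeeping of the bonds. C3-C10 forms. O4-C13 breaks. C9-O4 rises to a double bond, which gives the ketone. C13-C5 rises to a double bond, which gives the vinyl end. C5-C10 drops to a single bond, and so does the ring bond C9-C3. The six atoms C10, C5, C13, O4, C9 and C3 make up the ring at the transition state, and its shape is a chair. The remaining ring bonds that shift, such as C12-C8 and C7-C1, lie outside that ring.

What would one expect from the structures alone? The forecaster reasoned that a shift of this kind should pass through a single saddle point with no intermediate. It reasoned that the cleavage at oxygen would be helped by the carbonyl character growing on O4. It thought that making the new carbon-carbon bond should cost the ring its cyclic conjugation. The forecaster concluded that the oxygen side would therefore move before the carbon side. The forecaster judged that the saddle point should sit midway along the bond changes. For the methyl group on C10, the forecaster assumed that its effects would cancel. For the height, the forecaster thought that the fluorine on C8 could make the ring carbon C3 a slightly poorer partner, and it guessed a value on the scale it associated with ethers of this type.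

Now the path. Two conventions to fix: by bond order is meant the Wiberg bond order in the IAO basis, and energies are given in electronic energy at B3LYP-D3(BJ)/def2-SVP in the gas phase, unless something else is named, and a barrier is counted from the minimum at the reactant end of the path.

Look at the two distances C3-C10 and O4-C13 near the reactant end: 3% into the stretch of the path in which the bonds change, the electronic energy at B3LYP-D3(BJ)/def2-SVP in the gas phase stands at 11.9 kcal/mol above the minimum at the reactant end of the path; C3-C10 is 2.64 Å long (bond order 0.04), O4-C13 is 1.52 Å long (0.86).

The next place to look at the same two bonds is the top of the profile, where 57% into that stretch the energy stands at 33.8 kcal/mol; C3-C10 is 2.22 Å long (bond order 0.36), O4-C13 is 2.22 Å long (0.24). On location, the transition state lies at 57% of the stretch of the path in which the bonds change. The blind forecast that the transition state would be central holds: judged by how far the bond changes have come, the transition state is central.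

Which of the two bonds is further on there? In the computed bond orders, at the transition state, C3-C10 is less advanced than O4-C13. The midpoints are worth noting too: O4-C13 reaches half of its change at 37% of the stretch of the path in which the bonds change, whereas C3-C10 reaches half of its change at 65% of that stretch. As to the sequence, the blind forecast that O4-C13 would change before C3-C10 along the path holds: along the path O4-C13 changes before C3-C10.

How many stages does the profile have? The forecast that the path would run in one stage holds: the path runs in one stage.

Last, the height. The calculation gives a barrier in electronic energy above the minimum at the reactant end of the path at B3LYP-D3(BJ)/def2-SVP in the gas phase that comes to 33.8 kcal/mol. A single-point energy on the same geometries yields a barrier in electronic energy above the minimum at the reactant end of the path at ωB97M-V/def2-TZVP//B3LYP-D3(BJ)/def2-SVP in the gas phase that comes to 40.0 kcal/mol. Concerning the number itself, the blind forecast of 33.0 kcal/mol for the barrier in electronic energy above the minimum at the reactant end of the path at B3LYP-D3(BJ)/def2-SVP in the gas phase lies 0.8 kcal/mol under the calculated value and counts as a hit.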